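Three bonds to sort out in `CC(=O)N1[CH2:5][CH:1]=[C:4](c2cccc([N+](=O)[O-])c2)[CH2:8]1>>CC(=O)n1[cH:5][cH:1][c:4](-c2cccc([N+](=O)[O-])c2)[cH:8]1.[H][H]`: H5-H8 has to form, H5-C5 has to break, C8-H8 has to break. I read the left side. The ring has five members: the nitrogen, C5, C1, C4 and C8. The nitrogen carries the acetyl group. C4 carries the aryl ring, with its nitro group meta to the link. C1 and C4 share the double bond. C5 and C8 are the two methylene carbons, and each is joined to the nitrogen. H5 is bonded to C5. H8 is bonded to C8.

Now the right side. H5 and H8 leave as one molecule, `[H][H]`. The ring that remains is `CC(=O)n1[cH:5][cH:1][c:4](-c2cccc([N+](=O)[O-])c2)[cH:8]1`. C5 carries two hydrogens on the left and one on the right, and so does C8. C1 carries one hydrogen on both sides. The acetyl group stands on the nitrogen on both sides, and the aryl ring stands on C4 on both sides. C5-C1 gains double-bond character. C1-C4 drops to a single bond. C4-C8 gains double-bond character.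

The step drawn here, read from left to right, is a loss of dihydrogen from a five-membered ring (a 1,4-elimination across the ring).

I settle the terms now. What follows is electronic energy at B3LYP-D3(BJ)/def2-SVP in the gas phase, with each barrier counted from the minimum at the reactant end of the path, wherever nothing else is named. The bond orders are of Wiberg's kind, in the IAO basis.

H5 and H8 start on different carbons and end bonded to each other, and I want the top of the climb between those two states. Where does the transition state lie? The transition state comes at 37% of the stretch of the path in which the bonds change. The climb comes out as a 57.9 kcal/mol barrier above the minimum at the reactant end of the path, in electronic energy at B3LYP-D3(BJ)/def2-SVP in the gas phase. Right beside it stands a 60.7 kcal/mol barrier above the minimum at the reactant end of the path, in electronic energy at ωB97M-V/def2-TZVP//B3LYP-D3(BJ)/def2-SVP in the gas phase.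

Next, the three bonds I named at the start. Do they change together or one after the other? Along the path H5-C5 and C8-H8 change together, and along the path H5-C5 and H5-H8 change together. Which of the two carbons has lost more of its hydrogen at the transition state, C5 or C8? At the transition state, H5-C5 and C8-H8 are about equally far along. How far along are the three bonds there? The three forming and breaking bonds have made 46% of their change in bond order at the transition state, on average: by that measure (under 40% early, over 60% late) it is central; where it lies on the way, in per cent of the stretch, is another measure. The path has a single stage.

I commit to that and walk on along the path. I keep my eye on H5, H8, C5 and C8: once 48% of the stretch of the path in which the bonds change lies behind, the electronic energy at B3LYP-D3(BJ)/def2-SVP in the gas phase has come to 54.5 kcal/mol above the minimum at the reactant end of the path; H5-H8 measures 0.92 Å (bond order 0.62), H5-C5 measures 1.65 Å (0.28), C8-H8 measures 1.62 Å (0.30). Same four atoms, next point: once 100% of that stretch lies behind, the energy has come to 27.9 kcal/mol; H5-H8 measures 0.77 Å (bond order 0.93), H5-C5 measures 2.14 Å (0.04), C8-H8 measures 2.11 Å (0.05). At 100% of that stretch the path is not yet at its end: the energy there lies 13.5 kcal/mol above the minimum at the product end of the path. The step as a whole comes to a 14.4 kcal/mol reaction energy between the minima at the two ends of the path, in electronic energy at B3LYP-D3(BJ)/def2-SVP in the gas phase.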